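`C[N:4]([C:7](c1cccnc1)=[O:9])[Si:3](C)(C)C>>C/[N:4]=[C:7](\c1cccnc1)[O:9][Si:3](C)(C)C`

`C[N:4]([C:7](C(F)(F)F)=[O:9])[Si:3](C)(C)C>>C/[N:4]=[C:7](\C(F)(F)F)[O:9][Si:3](C)(C)C`

Read from left to right, both reactions drawn here are of one class: each is a 1,3-shift of a silyl group from nitrogen to oxygen.

The one change between the two structures is the group on C7: a pyridine ring in the 3-pyridyl member, a trifluoromethyl group in the trifluoromethyl member. The rest of the drawing does not differ. Each starting molecule is an amide whose nitrogen, N4, carries a methyl group and a trimethylsilyl group, with Si3 as the silicon. C7 is the carbonyl carbon, double-bonded to O9 and single-bonded to N4. In both reactions the Si3-O9 bond forms and the Si3-N4 bond breaks. The N4-C7 bond rises to a double bond, and the C7-O9 bond drops to a single bond. The changed group stands on C7, the carbon next to N4 and O9, the two atoms between which the silicon moves. C7 keeps its three neighbours. Each product is a silyl imidate: N4 carries its methyl group and is double-bonded to C7, and O9 links C7 to the trimethylsilyl group.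

Both members' barriers are counted from the reactant at its lowest located minimum; which barrier is the lower is said only for gaps over 1.0 kcal/mol; the level and the medium stay the same throughout: B3LYP-D3(BJ)/def2-SVP, in the gas phase; both kinds of energy are computed on one set of geometries, optimised at B3LYP-D3(BJ)/def2-SVP, with the harmonic frequencies from there; 298.15 K and 1 atm, ideal gas, are the conditions of the free energies.

In electronic energy, the 3-pyridyl member has a barrier of 16.8 kcal/mol and the trifluoromethyl member one of 20.8 kcal/mol; the 3-pyridyl member's is the lower by 4.0 kcal/mol.

For the 3-pyridyl member the barrier in free energy is 16.9 kcal/mol, for the trifluoromethyl member it is 19.6 kcal/mol; the gap is 2.7 kcal/mol, and the lower barrier is the 3-pyridyl member's.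

The change from electronic energy to free energy moves the 3-pyridyl member's barrier by +0.1 kcal/mol and the trifluoromethyl member's by -1.2 kcal/mol; with its sign, as the trifluoromethyl member's barrier less the 3-pyridyl member's, the gap reads +4.0 kcal/mol and then +2.7 kcal/mol: a move of 1.3 kcal/mol.

Among 236 counted pairs that 163 reactions of the class form, 0.6 kcal/mol is the median size of a barrier's move and 0.5 kcal/mol that of a gap's; eight of ten gaps move by 1.2 kcal/mol or less; 158 of the pairs have a gap that is called in electronic energy: in free energy the order is kept in 127 of these, turned round in 2 and too close to call in 29; this pair is among those counted.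

With a further pair of the class in view, carry the gap over from electronic energy to free energy unchanged and allow 1.2 kcal/mol, which covers eight cases of ten; a barrier by itself moves by 0.6 kcal/mol in the median, more than a gap (0.5 kcal/mol) but less than twice as far; these numbers are on the change of the kind of energy alone, not on how true the harmonic treatment is.

The gap of this pair moves by 1.3 kcal/mol, which lies beyond the 1.2 kcal/mol that covers eight cases of ten; and the order stands: the lower barrier is the 3-pyridyl member's in electronic energy and in free energy.

How often such an estimate holds was counted on some computed cases of the class; for further cases it may hold less often.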